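For `C/[C:1](C[CH:2]=[C:7]=O)=[CH:4]\N>>C[C@@:1]12C[C@@H:2]1[C:7](=O)[C@H:4]2N`, which bonds among C1, C2, C4 and C7 have to be made, which have to lose a double bond, and what barrier does the step have in each of two kinds of calculation? In this step, as in every member of its class, two carbon-carbon bonds form and two carbon-carbon double bonds become single bonds; the members are steps that start from one molecule, all from a public data set and recomputed here. The sorting looks at the changing bonds and at which of them share an atom, at nothing beyond in the molecule; the members hold up to 9 non-hydrogen atoms. The reactant is one open-chain molecule that carries two carbon-carbon double bonds, joined through a single methylene group. One end of the chain is a ketene unit: C2 bears a hydrogen and the methylene group and is double-bonded to C7, and C7 bears the doubly bonded oxygen. The other end is an enamine unit: C1 bears a methyl group and the methylene group and is double-bonded to C4, and C4 bears a hydrogen and an amino group. The new bond C1-C2 forms between the two carbons that flank the methylene group, and the new bond C4-C7 forms between the outer carbons of the two units. C1-C4 drops to a single bond, and C2-C7 drops to a single bond. At the saddle point the reacting atoms form a ring of four atoms. The product is a bicycle of five ring carbons, in which a three-membered ring containing the methylene group and a four-membered ring share C1-C2. In it C1 is bonded to four carbons, C7 is a ketone carbon between C2 and C4, and C4 bears the amino group. Geometries from B3LYP-D3(BJ)/def2-SVP; on them electronic energies in the gas phase, barriers from the minimum at the reactant end of the path. This step's barrier reads 26.4 kcal/mol at B3LYP-D3(BJ)/def2-SVP and 27.3 kcal/mol at ωB97M-V/def2-TZVP, a move by +0.9 kcal/mol. Over 53 steps of the class, computed alike, that change has a median of +0.1 kcal/mol; its middle eight tenths run from -5.1 kcal/mol to +2.6 kcal/mol: this step lies inside that span. In the median the class hardly moves, by +0.1 kcal/mol: what matters is the allowance; for a next step of this class computed alike, add the class's median to its barrier at B3LYP-D3(BJ)/def2-SVP and allow 5.2 kcal/mol either way for the barrier at ωB97M-V/def2-TZVP: in the class itself that held for eight of ten or more of the steps. 0.9 kcal/mol is this step's miss with nothing added, 0.8 kcal/mol its miss with the median added (26.4 kcal/mol gives 26.5 kcal/mol, against 27.3 kcal/mol at ωB97M-V/def2-TZVP); the second is within the allowance. This step belongs to the 53 steps counted.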